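For the step `FC[C:5](CF)=[O+:1][O-:8].C1CC1C[OH:3]>>FC[C:5](CF)([O:1][OH:8])[O:3]CC1CC1`, which bonds change, how far has each come at the transition state, and how high is the barrier?

Start with the frontier orbitals of the two molecules, where partner A is `[O-:8][O+:1]=[C:5](CF)CF`, which bears O1, C5 and O8, and partner B is `[OH:3]CC1CC1`, which bears O3 and H3. Partner A has the HOMO of partner A at -6.7 eV at B3LYP-D3(BJ)/def2-SVP and the LUMO of partner A at -2.3 eV at B3LYP-D3(BJ)/def2-SVP. Partner B has the HOMO of partner B at -7.2 eV at B3LYP-D3(BJ)/def2-SVP and the LUMO of partner B at 1.5 eV at B3LYP-D3(BJ)/def2-SVP. Which pairing of a filled and an empty orbital has the narrower gap? The gap from the HOMO of partner B to the LUMO of partner A at B3LYP-D3(BJ)/def2-SVP, 4.9 eV, is smaller than the gap from the HOMO of partner A to the LUMO of partner B at B3LYP-D3(BJ)/def2-SVP, 8.2 eV.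

As drawn, from left to right, this step is an addition of the O-H bond of a single water or alcohol molecule across a carbonyl oxide, computed in the gas phase.

Reading the drawing, two bonds form, C5-O3 and O8-H3, and one breaks, O3-H3. C5-O1 drops to a single bond, which leaves C5 with four single bonds. C5 carries two fluoromethyl groups, O1 bears the formal positive charge and O8 the formal negative charge. O3 carries a cyclopropylmethyl group, and H3 has to pass from O3 to O8. How far apart do these atoms stand at the saddle point? Does the transfer of the hydrogen run as one event with the attack at C5, or does the path break into separate stages?

The optimised structure has 1.95 Å for C5-O3 and 1.49 Å for O8-H3 and 1.07 Å for O3-H3 at the transition state. What moves in the mode that crosses the saddle point? The structure has a single imaginary frequency of 359i cm-1, and of the stretching of the three forming and breaking bonds in the imaginary mode, O8-H3 makes up 62%.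

Bond orders are Wiberg bond orders in the IAO basis, at B3LYP-D3(BJ)/def2-SVP. How far has each bond travelled from its start? C5-O3 has covered 37% of the way to its product bond order at the transition state, O8-H3 has covered 23% of the way to its product bond order, and O3-H3 has covered 22% of the way to its product bond order. What of the double bond drawn at C5? The saddle point shows C5-O1 with a bond order of 1.34. Where does all this place the saddle point on the path? On average the three forming and breaking bonds stand at 27% of their change in bond order, and this is an early transition state. Does the path break up? The path has a single stage, and along the path O8-H3 and O3-H3 change together.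

Only now come the energies. What follows is electronic energy at ωB97M-V/def2-TZVP on geometries from B3LYP-D3(BJ)/def2-SVP in the gas phase, with each barrier counted from the separated molecules, wherever nothing else is named. How high is the barrier? The climb comes out as a 5.8 kcal/mol barrier at ωB97M-V/def2-TZVP//B3LYP-D3(BJ)/def2-SVP in the gas phase, in electronic energy, above the complex of the two partners. The second way of counting gives a -6.6 kcal/mol barrier at ωB97M-V/def2-TZVP//B3LYP-D3(BJ)/def2-SVP in the gas phase, in electronic energy, above the separated molecules. Counted from the separated molecules this barrier is negative: the two first bind to a complex 12.4 kcal/mol below them, and the saddle point still lies below where they started.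

What does it cost to bend each partner into shape? The electronic distortion energy of partner B at B3LYP-D3(BJ)/def2-SVP in the gas phase, 5.6 kcal/mol, is smaller than that of partner A, 17.6 kcal/mol. Beside these costs, the calculation finds an electronic interaction energy of -33.9 kcal/mol between the two distorted partners at the transition state at B3LYP-D3(BJ)/def2-SVP in the gas phase.

Where does the step end? It closes with a reaction energy of -48.4 kcal/mol at ωB97M-V/def2-TZVP//B3LYP-D3(BJ)/def2-SVP in the gas phase, in electronic energy, between the separate, relaxed molecules of the two sides.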